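`N#CC[C@H:1]1C[NH:8]1`

Three atoms carry this step: C1, H1 and N8. At the saddle point they close a ring of three atoms. I read that off the labelled reaction, `N#CC[C@H:1]1C[NH:8]1>>N#CC[C-:1]1C[NH2+:8]1`.

I start from `N#CC[C@H:1]1C[NH:8]1`. C1 is a carbon of the three-membered nitrogen ring. It holds H1, and it also holds the methylene group that leads to the cyano group. N8 is the ring nitrogen, directly bonded to C1, with one hydrogen of its own.

Now the change. C1-H1 breaks. N8-H1 forms. The hydrogen moves from one atom to its direct neighbour. That gives `N#CC[C-:1]1C[NH2+:8]1`. In the drawn product C1 has a formal negative charge and N8, now with two hydrogens, a formal positive charge. The two charges sit on adjacent atoms. The small ring stays closed in both drawings, and the cyano group is untouched.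

I commit to that picture. Two bonds change, one step.

The saddle point and both minima were optimised at B3LYP-D3(BJ)/def2-SVP. The other levels are single points on those geometries.

What is open? How high is the climb from the reactant minimum to this saddle point? What does each of the other levels give for it? How much does the number move when the level changes? What does the product cost against the reactant?

I need a convention before any energy: what follows is electronic energy at B3LYP-D3(BJ)/def2-SVP in the gas phase wherever nothing else is named, with each barrier counted from the minimum at the reactant end of the path.

Barriers come next, the same functional without its correction term, then the other functional. The calculation shows that with the saddle point and the minima on both sides kept as optimised at B3LYP-D3(BJ)/def2-SVP, the barrier in electronic energy above the minimum at the reactant end of the path in the gas phase comes to 76.7 kcal/mol at B3LYP/def2-SVP, 77.8 kcal/mol at M06-2X/def2-TZVP and 76.3 kcal/mol at B3LYP-D3(BJ)/def2-SVP.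

Now the reaction energies. For the geometry's own level the calculation gives a reaction energy of 46.0 kcal/mol in electronic energy between the minima at the two ends of the path at B3LYP-D3(BJ)/def2-SVP in the gas phase. Next comes a reaction energy of 47.0 kcal/mol in electronic energy between the minima at the two ends of the path at B3LYP/def2-SVP//B3LYP-D3(BJ)/def2-SVP in the gas phase. Then comes a reaction energy of 45.3 kcal/mol in electronic energy between the minima at the two ends of the path at M06-2X/def2-TZVP//B3LYP-D3(BJ)/def2-SVP in the gas phase.

Now the shifts of the barrier, in that order of levels. By the calculation, going from B3LYP-D3(BJ)/def2-SVP to B3LYP/def2-SVP//B3LYP-D3(BJ)/def2-SVP, in electronic energy in the gas phase, moves the barrier, counted from the minimum at the reactant end of the path, by 0.4 kcal/mol, which counts as about the same. By the calculation again, going from B3LYP-D3(BJ)/def2-SVP to M06-2X/def2-TZVP//B3LYP-D3(BJ)/def2-SVP, in electronic energy in the gas phase, raises the barrier, counted from the minimum at the reactant end of the path, by 1.5 kcal/mol.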